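`CC[C@:7]1(C2CCCC2)[CH2:3][C:5](=O)[O:6]1>>CC[C:7](C1CCCC1)=[O:6].O=[C:5]=[CH2:3]`

`CC[C@@:7]1(c2cc(F)cc(F)c2)[CH2:3][C:5](=O)[O:6]1>>CC[C:7](c1cc(F)cc(F)c1)=[O:6].O=[C:5]=[CH2:3]`

The two reactions shown share their class: either one, taken from left to right as drawn, is a [2+2] cycloreversion of a beta-lactone to a ketene and a carbonyl compound.

The cyclopentyl member and the 3,5-difluorophenyl member start from the same kind of four-membered ring, made up of C7, C3, C5 and O6, and both end in the same ketene. The left-hand side of each reaction is one molecule, a beta-lactone. In that ring, C3 is a methylene carbon, C5 is the carbonyl carbon with its own oxygen outside the ring, and C7 carries an ethyl group and the group that differs. The right-hand side of each reaction is two separate molecules, a ketone and the ketene.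

Going round the ring bond by bond, two of its four bonds are gone on the right: C3-C7 breaks and O6-C5 breaks. The other two ring bonds remain and gain a second bond each. C3-C5 rises to a double bond in the ketene, and C7-O6 rises to a double bond in the ketone. C7 and O6 end up in one product, C3 and C5 in the other.

The one group that changes stands on C7, an atom whose bonds change: a cyclopentyl ring in the cyclopentyl member, a 3,5-difluorophenyl ring in the 3,5-difluorophenyl member. On the left it sits on a carbon of the lactone ring. On the right it sits on the carbonyl carbon of the ketone, and the ketene holds no part of it. The two fluorines of the 3,5-difluorophenyl member are further off, on ring carbons with no bond to C7.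

The four numbers rest on the structures optimised in the gas phase; lower means more negative or less positive, and a lower member is named only where the two differ by more than 1.0 kcal/mol; right-hand side less left-hand side, taken between the separate, relaxed molecules of the two sides: that is either member's reaction energy; the reaction energies compared are electronic ones, from the single level B3LYP-D3(BJ)/def2-SVP.

The reaction energies in the gas phase are 27.4 kcal/mol (the cyclopentyl member) and 26.3 kcal/mol (the 3,5-difluorophenyl member): the 3,5-difluorophenyl member is lower in reaction energy by 1.1 kcal/mol.

Taken in a conductor-like polarizable continuum model of acetonitrile, the reaction energy is 27.8 kcal/mol in the cyclopentyl member's case and 26.5 kcal/mol in the 3,5-difluorophenyl member's, so that the 3,5-difluorophenyl member lies 1.3 kcal/mol lower.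

The difference, the 3,5-difluorophenyl member's reaction energy less the cyclopentyl member's, is itself a reaction energy: that of a formal exchange, the 3,5-difluorophenyl member's reaction run forwards and the cyclopentyl member's run backwards.

The step from the gas phase to the conductor-like model of acetonitrile changes the reaction energy of the cyclopentyl member by +0.4 kcal/mol and that of the 3,5-difluorophenyl member by +0.2 kcal/mol; with its sign, the difference is -1.1 kcal/mol before and -1.3 kcal/mol after the change, 0.2 kcal/mol apart.

From 138 reactions of this class 170 pairs were formed and counted: signs aside, the median is 0.4 kcal/mol for a reaction energy's shift and 0.5 kcal/mol for a difference's change, and 1.0 kcal/mol bounds the change in eight pairs out of ten; for the 136 pairs that can be ranked in the gas phase, the ranking in the conductor-like model of acetonitrile is the same in 129, reversed in none and too close to call in 7; this pair was itself counted.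

On a further pair from this class, no correction is applied: the difference in the gas phase is taken over in the conductor-like model of acetonitrile, and eight times out of ten that misses by 1.0 kcal/mol or less; the lower member stays the lower in 129 of 136 pairs that can be ranked; in this class one reaction energy alone shifts no more than a difference changes: 0.4 kcal/mol against 0.5 kcal/mol in the median; agreement between the two settings is counted; the accuracy of the continuum model is a separate matter.

Held against that rule, this pair's difference changes by 0.2 kcal/mol, within the rule's 1.0 kcal/mol; the 3,5-difluorophenyl member stays the lower member, in the gas phase and in the conductor-like model of acetonitrile.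

How often such an estimate holds was counted on some computed cases of the class; for further cases it may hold less often.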